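The bonds to be made and broken carry their atom labels in `C[C@@H:8]1[N:9]=[N:2][CH2:1][CH:6]=[C:4]1Cl>>C/[CH:8]=[C:4](\Cl)[CH:6]=[CH2:1].[N:9]#[N:2]`. The step drawn here, read from left to right, is a retro-Diels-Alder loss of dinitrogen from a 3,6-dihydropyridazine to a diene. The reactant is a six-membered ring running C8, N9, N2, C1, C6, C4, with a double bond between the two nitrogens and a second double bond between C6 and C4. C8-N9 breaks and C1-N2 breaks. N2-N9 rises to a triple bond, and the two nitrogens leave as dinitrogen. C8-C4 rises to a double bond, C6-C1 rises to a double bond, and C4-C6 drops to a single bond, which gives an open-chain diene. In the reactant, C8 bears a methyl group and one hydrogen and is a stereocentre as drawn, C1 is a methylene carbon, C4 bears the chlorine, and C6 bears one hydrogen. A barrier is counted from the reactant at its lowest located minimum; a solvent model enters by single points alone, on the geometries optimised in the gas phase; one level serves throughout, B3LYP-D3(BJ)/def2-SVP, and the energies are electronic. This step's barrier is 9.9 kcal/mol in a conductor-like polarizable continuum model of acetonitrile and 10.5 kcal/mol in the SMD (solvation model based on density) continuum model of acetonitrile: a change of +0.6 kcal/mol. With 345 steps of this class counted, the shift of the barrier has +0.7 kcal/mol as its median and +0.5 kcal/mol to +0.9 kcal/mol as the span of eight in ten; this step is one of the counted; it lies within that span. If a further step of this class is in question, add 0.7 kcal/mol to the value in the conductor-like model of acetonitrile, and the result estimates that step's barrier in the SMD model of acetonitrile, plus or minus 0.2 kcal/mol (so far does the span reach from its median); such a margin leaves each model's own error aside. Worked through for this step, 9.9 kcal/mol plus 0.7 kcal/mol equals 10.6 kcal/mol; the calculation in the SMD model of acetonitrile gives 10.5 kcal/mol; the gap, 0.1 kcal/mol, lies inside the margin; had nothing been added, 0.6 kcal/mol would lie between the two.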